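`N[CH2:6][CH:9]=O`

Which bonds have to be made and broken among H6, H9, C6 and C9 in `N[CH2:6][CH:9]=O>>N[CH:6]=[C:9]=O.[H][H]`?

Sorted by what happens to the bonds, this step stands with steps that start from one molecule, from two public data sets, recomputed at one level, in which likewise a hydrogen-hydrogen bond forms, two carbon-hydrogen bonds break and a carbon-carbon single bond becomes a double bond. The sorting looks at the changing bonds and at which of them share an atom, at nothing beyond in the molecule; the members hold up to 9 non-hydrogen atoms.

What does the step start from? The reactant `N[CH2:6][CH:9]=O` is aminoacetaldehyde, a chain of two carbons joined by the single bond C6-C9. C6 is a methylene carbon: it bears the amino group, H6 and one further hydrogen. C9 is the aldehyde carbon: it bears H9 and a doubly bonded oxygen.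

Where do the changes fall? C6-H6 breaks at the methylene carbon, and C9-H9 breaks at the aldehyde carbon, next door. H9-H6 forms, and that new bond between the two hydrogens makes up the whole of the second product, `[H][H]`. One molecule on the left of the arrow gives two on the right.

What do the reacting atoms make at the saddle point? There, H6, C6, C9 and H9 form a ring of four atoms.

What is new in the larger product? C6-C9 rises to a double bond, and `N[CH:6]=[C:9]=O` is aminoketene, with two double bonds meeting at C9. C9 now bears no hydrogen, and C6 bears the amino group and one hydrogen.

The two barriers are taken from the minimum at the reactant end of the path; one level serves throughout, B3LYP-D3(BJ)/def2-SVP, for geometries and harmonic frequencies too; free energies are for an ideal gas at 1 atm, 298.15 K; in this class one molecule passes through the saddle point. A free energy of activation holds more than the electronic barrier: the changes in zero-point energy and thermal enthalpy, and the entropy change times minus the temperature. This step's barrier goes from 76.9 kcal/mol in electronic energy to 71.1 kcal/mol in free energy: by -5.8 kcal/mol. Over 87 counted steps of the class: a median correction of -6.6 kcal/mol, -7.8 kcal/mol to -5.6 kcal/mol for four in five; this step's correction lies inside that range. Taking 6.6 kcal/mol off the electronic barrier of each of these steps gave the one in free energy to within 1.2 kcal/mol in at least four cases in five: the margin to keep. Checked on this step itself: 70.3 kcal/mol from the rule, 71.1 kcal/mol from the calculation, a distance of 0.8 kcal/mol, inside the margin.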